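The forecaster thought of an electrophilic oxygen radical on seeing the structures. The reaction as drawn is `c1c(cccc1)Cc1nn(nn1)[CH2:1]c1n[nH]c(C)c1.O=C1[N:8]([O:6])C(c2ccccc21)=O>>c1(cc(C)[nH]n1)[CH:1]n1nnc(Cc2ccccc2)n1.c1cc2C([N:8](C(=O)c2cc1)[OH:6])=O`. In kind, the step is a hydrogen atom transfer to the phthalimide N-oxyl radical. The forecaster saw the drawings, the bonds that change, the method and what was asked, and no number. C1 carries the pyrazole ring and a tetrazole nitrogen. H1 must leave C1 for O6, so C1-H1 breaks and H1-O6 forms.

What has to be known before anything can be judged? Two lengths at the saddle point and the height of the barrier would be enough to test the reasoning. What would that transition state look like? The forecaster pictured a nearly symmetric transfer of H1. The forecaster reasoned that a carbon-hydrogen bond is normally longer than an oxygen-hydrogen bond, so C1-H1 should stretch beyond H1-O6 there.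

And what should decide the barrier? The forecaster reasoned that the pyrazole would delocalise the new radical in a benzylic manner. The electrophilic oxygen should draw electron density from C1-H1, and the substrate should carry some positive charge at the transition state. The electron-poor tetrazole would disfavour that polar character, while the pyrazole would partly offset it. The forecaster assumed that contacts binding the two partners would be partly lost with the approach of the oxygen to C1, and that this should raise the apparent barrier a little. The forecaster concluded with one figure for the barrier and one length for each bond.

The first thing to check is the bond that must break, which shows C1-H1 at 1.09 Å at the path's start. How long has it become at the transition state? The computation gives C1-H1 at 1.33 Å in the transition state. The guess of 1.30 Å for C1-H1 is 0.03 Å shorter than the calculated value.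

What about the bond that must form? The computed saddle point has H1-O6 measuring 1.21 Å. The guess of 1.19 Å for H1-O6 is 0.02 Å shorter than the calculated value. The finished bond shows H1-O6 of length 0.98 Å at the path's product end.

What of N8-O6, the bond beside the oxygen that receives H1? The three computed structures give an N8-O6 distance of 1.25 Å at the start of the path, N8-O6 at 1.32 Å at the transition state and N8-O6 at 1.36 Å at the product end.

That leaves the energy, and a sceptic must ask what kind of energy is meant. A neural network potential named OrbMol v2 produced both geometries and energies. The potential aims to copy ωB97M-V with def2-TZVPD. A small network taught on like steps at the potential's target DFT level adjusted the electronic energies and left the geometries unchanged. Barriers are counted from the two partners' complex, as gas-phase electronic energy. How do the two sides of the step compare? The balance is an energy of reaction of 2.3 kcal/mol from start to end of the path, where the products stay together as one complex. And how high is the obstacle between them? The step has a barrier of 27.3 kcal/mol. The blind forecast of 15.0 kcal/mol for the barrier lies 12.3 kcal/mol under the calculated value. The barrier starts from one conformer and arrangement of the partners, and a lower one is not ruled out. Zero-point energy is missing from the electronic energies, and a hydrogen moves in this step. The drawing leaves out a hydrogen bond from the former H1 to a ring nitrogen (two bonds from C1), present at the end.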